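Begin at the reactant end of the path, before any bond has started to change. You have one molecule in front of you, `C/C(=C1/CC(=O)O1)C1CCC1`, and the reaction, with its reacting atoms labelled, runs `C/C(C1CCC1)=[C:8]1/[CH2:5][C:7](=O)[O:2]1>>CC(C1CCC1)=[C:8]=[CH2:5].O=[C:7]=[O:2]`. The step drawn here, read from left to right, is a loss of carbon dioxide from a 4-alkylidene beta-lactone to an allene.

So what is this molecule? Its core is a four-membered lactone ring. Walk round that ring and you meet C8, then C5, then C7, then O2, and O2 is bonded back to C8. What sits on each of those atoms? C7 is the carbonyl carbon of the lactone: besides C5 and O2 it carries a doubly bonded oxygen that has no label. C5 is an unsubstituted methylene, with two hydrogens and no further group. C8 has O2 and C5 as neighbours, and its third partner is a carbon outside the ring, joined to it by a double bond. That outer carbon stands next to the reacting atoms and bears a methyl group and a cyclobutyl group.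

Which bonds change? Two bonds break, C5-C7 and O2-C8, and both belong to the lactone ring. Now look at what stays connected. C5 remains attached to C8, and C7 remains attached to O2. C5-C8 rises to a double bond. C7-O2 rises to a double bond. Do any atoms become bonded that were apart in the reactant? No, the drawing has none.

What comes out at the other end? Two molecules: `[CH2:5]=[C:8]=C(C)C1CCC1` and `O=[C:7]=[O:2]`. In the allene, C8 is the central carbon, with two double bonds. One of them goes to C5, which is now the methylene end. The other goes to the carbon that carried the methyl group and the cyclobutyl group in the reactant, and it carries both of them still. Does either of those groups have a bond that changes in the drawing? No, each is drawn alike on both sides. In carbon dioxide, C7 is the carbon, and its two oxygens are O2 and the former carbonyl oxygen. So the four ring atoms part as two pairs: C5 and C8 go to the allene, C7 and O2 to carbon dioxide.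

Energies are electronic, at B3LYP-D3(BJ)/def2-SVP in the gas phase, counted from the minimum at the reactant end of the path; how far a bond has come means the share made of its change in Wiberg bond order between the path's two ends. The barrier comes to 44.4 kcal/mol, the reaction energy to -3.2 kcal/mol. The saddle point has C5-C7 at 1.78 Å (bond order 0.57) and O2-C8 at 2.18 Å (bond order 0.19). There the two breaking bonds have come 60% of their way on the mean; in its class, 60 steps computed alike, the median is 61% and eight of ten lie between 60% and 63%: this step lies at the lower edge of that span, within a point of its end. These steps split at their median reaction energy, -3.3 kcal/mol: the more downhill half has its saddle points at a median of 62%, the other half at 61%: within a point of each other: in this class the two halves do not part; this step is of the less downhill half. Three classes computed alike, in the order of their median reaction energies, each with that median and with the median of how far the bonds have come at its saddle points: a retro-Diels-Alder loss of carbon dioxide from the bicyclic adduct of a 2-pyrone and an alkyne, 372 steps: -53.4 kcal/mol, 39%; a 1,3-dipolar cycloaddition of a nitrone to an alkene, 407 steps: -20.2 kcal/mol, 39%; this step's class, 60 steps: -3.3 kcal/mol, 61%. Of every 100 steps of this step's class 0 have the bond in C5-C7's place further along at the saddle point, 97 the one in O2-C8's place, and in 3 the two are level or no call can be made; in this step O2-C8 is the further along. Within 2 points of the median of this step's class: there lie eight of ten or more of its steps, and so much a next step of the class has to allow for.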